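Student: When a paper quotes one barrier for a step like this, how much does that number depend on the level named beside it?

Let us start with the step itself and read the structures. The reactant `C[C:6](/C=[CH:7]\[NH:9][NH2:8])=[N:5]/N` is a chain. C6 carries a methyl group and is doubly bonded to N5, which bears an amino group. C6 is also bonded to one carbon of a carbon-carbon double bond, and C7 is the other carbon of that double bond. C7 holds a hydrazine unit, N9 attached to the carbon and N8 at the outer end, with H8 on N8.

The products are `C[C:6]1([NH:5]N)C=[CH:7]1` and `[H]/[N:8]=[N:9]\[H]`. Comparing the two sides tells which bonds must change. C6-C7 forms, and this closes the three-membered carbon ring of the product. N5-H8 forms, while N8-H8 breaks; the hydrogen passes from the outer nitrogen of the hydrazine unit to the nitrogen on C6. N9-C7 breaks, and this releases the two-nitrogen fragment. C6-N5 drops to a single bond and N9-N8 rises to a double bond. At the saddle point the reacting atoms H8, N5, C6, C7, N9 and N8 form a ring of six atoms.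

Four bonds made or broken and a small ring closed: how high is the climb, and how does its height move when the same stationary points are evaluated at another level? To speak of energies a convention is needed: the level is B3LYP-D3(BJ)/def2-SVP in the gas phase and the energies are given in electronic energy, unless something else is named; a barrier is counted from the minimum at the reactant end of the path.

The other levels are single points on those optimised structures. Take the shifts to begin with. What does the dispersion term do? The calculation finds that at B3LYP-D3(BJ)/def2-SVP, in electronic energy, the D3(BJ) dispersion term moves the barrier, counted from the minimum at the reactant end of the path, by 0.9 kcal/mol, which counts as about the same. And what happens on going to the remaining level? Here the calculation finds that going from B3LYP-D3(BJ)/def2-SVP to M06-2X/def2-TZVP//B3LYP-D3(BJ)/def2-SVP, in electronic energy in the gas phase, raises the barrier, counted from the minimum at the reactant end of the path, by 5.8 kcal/mol.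

Now the barriers themselves: the calculation finds that with the saddle point and the minima on both sides kept as optimised at B3LYP-D3(BJ)/def2-SVP, the barrier in electronic energy above the minimum at the reactant end of the path in the gas phase comes to 97.3 kcal/mol at B3LYP-D3(BJ)/def2-SVP, 98.3 kcal/mol at B3LYP/def2-SVP and 103.1 kcal/mol at M06-2X/def2-TZVP.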